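`C/[N+:2]([O-:4])=[CH:5]/c1cccc(Cl)c1.FC(F)(F)[C:6]#[CH:3]`

Two new bonds to make, C5-C6 and O4-C3, and no bond to break outright: `C/[N+:2]([O-:4])=[CH:5]/c1cccc(Cl)c1.FC(F)(F)[C:6]#[CH:3]>>C[N:2]1[O:4][CH:3]=[C:6](C(F)(F)F)[C@@H:5]1c1cccc(Cl)c1`. As drawn, from left to right, this step is a 1,3-dipolar cycloaddition of a nitrone to an alkyne. Left side, the nitrone: N2 carries a methyl group and the formal plus charge, O4 carries the formal minus charge, and C5 is double-bonded to N2. C5 has one hydrogen and a phenyl ring with a chlorine meta to the point of attachment. The other molecule is a terminal alkyne, with C6 triple-bonded to C3; C6 bears the trifluoromethyl group and C3 bears a hydrogen. Note to self on the regiochemistry as drawn: the nitrone carbon C5 pairs with the trifluoromethyl-bearing C6, and the nitrone oxygen O4 pairs with the hydrogen-bearing C3. Right side, one neutral molecule: a five-membered ring running N2, O4, C3, C6, C5 and back to N2. Nothing is expelled; every atom of both molecules ends up in the product. C5-N2 drops to a single bond. C6-C3 drops to a double bond, inside the ring. The formal charges on N2 and O4 are gone. C5 now has four different neighbours, namely N2, C6, its hydrogen and the aryl carbon, and the product is drawn with one defined configuration at that stereocentre. Each reaction energy is taken between the separate, relaxed molecules of the two sides; the comparison is of electronic energies in the gas phase; one set of geometries, optimised at B3LYP-D3(BJ)/def2-SVP, serves both levels. This step's reaction energy is -45.6 kcal/mol at B3LYP/def2-SVP and -53.1 kcal/mol at B3LYP-D3(BJ)/def2-SVP: the reaction energy shifts by -7.5 kcal/mol. In this class, with 416 steps counted, the median shift is -6.9 kcal/mol, with eight of ten between -8.7 kcal/mol and -5.4 kcal/mol; among those counted, this step lies inside that span. With a further step of this class in hand, the reaction energy at B3LYP-D3(BJ)/def2-SVP is estimated as the one at B3LYP/def2-SVP less 6.9 kcal/mol, allowing 1.8 kcal/mol (how far the span above reaches from its median); the margin tells how well the one level can stand in for the other in this class, not how accurate either is. For this step the rule yields -45.6 kcal/mol less 6.9 kcal/mol, that is -52.5 kcal/mol, against -53.1 kcal/mol at B3LYP-D3(BJ)/def2-SVP, a gap of 0.6 kcal/mol, inside the margin.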